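Bonds to make and break, read off `[CH2:1]=[NH+:9][CH2-:8].C[C:4](C)=[CH:2]C1CC1>>C[C:4]1(C)[CH2:1][NH:9][CH2:8][C@@H:2]1C1CC1`: C1-C4 and C8-C2 form, and no bond is drawn as breaking.

The step drawn here, read from left to right, is a 1,3-dipolar cycloaddition of an azomethine ylide to an alkene.

The ylide is a chain of three heavy atoms: C1, a methylene carbon double-bonded to N9; N9, which bears one hydrogen and the formal positive charge; and C8, a methylene carbon single-bonded to N9 and bearing the formal negative charge. The alkene has its double bond between C4 and C2. C4 carries two methyl groups. C2 carries one hydrogen and a cyclopropyl group. As drawn, the C1 end of the ylide joins C4, the dimethyl carbon, and the C8 end joins C2, the carbon with the cyclopropyl group. C1-N9 drops to a single bond, and C4-C2 drops to a single bond. New in the product is a saturated five-membered ring containing nitrogen: N9 is now a neutral amine nitrogen with its hydrogen, C4 is a quaternary carbon with its two methyl groups, and C2 is a stereocentre with its hydrogen and cyclopropyl group.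

B3LYP-D3(BJ)/def2-SVP, gas phase, for energies, geometries and harmonic frequencies alike; in this class two molecules meet at the saddle point, and both barriers count from the separated molecules. Vibrations keep half a quantum each even at absolute zero: the zero-point energy; its change on the way to the saddle point goes into the barrier. This step's barrier is 2.2 kcal/mol in electronic energy and 3.9 kcal/mol with zero-point energy: a correction of +1.7 kcal/mol. Among 170 steps of this class the correction runs from +1.1 kcal/mol to +1.9 kcal/mol in four cases of five, with +1.5 kcal/mol as its median; the step told here lies inside that range. Add 1.5 kcal/mol to a further step's electronic barrier to estimate its barrier with zero-point energy; of the class's counted steps at least four in five lay within the margin, 0.4 kcal/mol. 2.2 kcal/mol plus 1.5 kcal/mol makes 3.7 kcal/mol; computed: 3.9 kcal/mol; the gap, 0.2 kcal/mol, lies inside the margin.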